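Two aryl groups sit on the five-membered ring of the left side in the step as drawn, `N#Cc1ccc(-[c:1]2[n:2][n:5][n:9](-c3ccccc3)[n:4]2)cc1>>N#Cc1ccc([C:1]#[N+:4][N-:9]c2ccccc2)cc1.[N:2]#[N:5]`. The step drawn here, read from left to right, is a loss of dinitrogen from a 2-substituted tetrazole to a nitrile imine.

The left side is one neutral molecule, `N#Cc1ccc(-[c:1]2[n:2][n:5][n:9](-c3ccccc3)[n:4]2)cc1`, whose ring holds one carbon and four nitrogens. Going round that ring from C1, the atoms are N2, N5, N9 and N4, and N4 is bonded back to C1. C1 is the ring carbon and bears a phenyl ring with a cyano group in the para position. N9 bears an unsubstituted phenyl ring. N2, N5 and N4 carry no substituent.

The right side is two molecules. One is dinitrogen, `[N:2]#[N:5]`, built from N2 and N5. The other is the nitrile imine `N#Cc1ccc([C:1]#[N+:4][N-:9]c2ccccc2)cc1`, an open chain of C1, N4 and N9, drawn with a positive formal charge on N4 and a negative formal charge on N9.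

Two bonds break, C1-N2 and N9-N5, and the ring is gone with them. Each of these bonds joins a departing nitrogen to the part of the ring that remains in the open chain. No bond forms between atoms that were apart on the left side. C1-N4 is a ring bond on the left side and is drawn as a triple bond on the right side. N5-N2 is a ring bond on the left side and is the triple bond of dinitrogen on the right side.

Both reaction energies are taken between the separate, relaxed molecules of the two sides, the reactant side's energy being taken off the product side's; everything here is at B3LYP-D3(BJ)/def2-SVP in the gas phase, the geometries and harmonic frequencies too; the class is one in which one molecule becomes two; free energies are for ideal gases at 298.15 K, each species at 1 atm. This step has an electronic reaction energy of 21.8 kcal/mol; in free energy it stands at 5.1 kcal/mol: a correction of -16.7 kcal/mol. The entropy term alone comes to -13.5 kcal/mol: two molecules move and turn freely where one did, and what was vibration is now free motion; the rest of the correction, -3.2 kcal/mol, is zero-point energy and thermal enthalpy. Taking every class together, over 8,144 computed steps in which one molecule becomes two, none larger than 24 non-hydrogen atoms, the median of the corrections is -15.1 kcal/mol and four in five fall between -17.1 kcal/mol and -13.3 kcal/mol; where no class is known, take 15.1 kcal/mol off the electronic reaction energy and keep a margin of 2.0 kcal/mol. That margin comes from the steps counted, most of which lose a small molecule, and does not hold for every class: many steps that split a molecule take off about 18 kcal/mol. Among 274 counted steps of this class the median correction is -16.5 kcal/mol; -17.2 kcal/mol to -15.7 kcal/mol holds four in five; the step told here stands inside that range. The class's rule gives a further step's reaction energy in free energy as its electronic reaction energy less 16.5 kcal/mol, give or take 0.8 kcal/mol, as far as that range reaches from the median; both margins are on the correction between the two kinds of energy, neither on the level's own error. For this step the coarser estimate is 6.7 kcal/mol, the computed value 5.1 kcal/mol: 1.6 kcal/mol away, inside the coarser rule's margin of 2.0 kcal/mol. Worked with the class's median, 21.8 kcal/mol less 16.5 kcal/mol comes to 5.3 kcal/mol, 0.2 kcal/mol from the computed 5.1 kcal/mol, inside the class's margin of 0.8 kcal/mol; here the class's rule comes nearer.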